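`CC(=O)[CH:9]=[N+:2]=[N-:8].CC/[CH:4]=[CH:6]/C`

The atoms at which bonding changes make up a ring of five: C9, N2 and N8 from the diazo ketone `CC(=O)[CH:9]=[N+:2]=[N-:8]`, and C4 and C6 from the alkene `CC/[CH:4]=[CH:6]/C`. In the diazo compound C9 carries the acetyl group and a hydrogen, N2 bears the formal positive charge and the terminal N8 the formal negative one. In the alkene C4 carries the ethyl group and C6 the methyl group. The product `CC[C@H:4]1[N:8]=[N:2][C@@H:9](C(C)=O)[C@@H:6]1C` is a five-membered heterocycle in which both formal charges are gone and three stereocentres stand at C4, C6 and C9.

Reading reactants against product gives the inventory. C9-C6 forms and N8-C4 forms. C9-N2 drops to a single bond, and C6-C4 drops to a single bond as well. The link between the two nitrogen atoms is drawn double on both sides of the equation and receives no further comment. The saddle point located for this case has the acetyl carbonyl group s-trans to the reacting C9-N2 double bond.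

Three questions remain open once the drawing is done. Where along the path does the transition state lie? How far has each of the two new bonds come at that point? How high is the barrier, and how does its value depend on the level at which the energy is evaluated?

Two conventions are needed for the answers. For the bonds, by bond order is meant the Wiberg bond order in the IAO basis. For the energies, what follows is electronic energy at B3LYP-D3(BJ)/def2-SVP in the gas phase wherever nothing else is named, with each barrier counted from the complex of the two partners.

The path is best entered near its reactant end, where the quantities of interest are the two separations across the ring. In the calculation, 5% into the stretch of the path in which the bonds change, the electronic energy at B3LYP-D3(BJ)/def2-SVP in the gas phase stands at 13.2 kcal/mol above the complex of the two partners; C9-C6 is 2.62 Å long (bond order 0.06), N8-C4 is 2.52 Å long (0.07).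

The next matter is the location of the summit. On the computed path, the transition state lies at 39% of the stretch of the path in which the bonds change. By the criterion of bond progress, judged by how far the bond changes have come, the transition state is early. As for the two new bonds at that geometry, N8-C4 and C9-C6 are about equally far along at the transition state. On the overall course, along the path the bonds change in one stage.

The height of the summit comes out as a 22.6 kcal/mol barrier in electronic energy above the complex of the two partners at B3LYP-D3(BJ)/def2-SVP in the gas phase. A single-point evaluation on the same geometry yields a 25.3 kcal/mol barrier in electronic energy above the complex of the two partners at ωB97M-V/def2-TZVP//B3LYP-D3(BJ)/def2-SVP in the gas phase. What these two values show is limited to one conformer of the saddle point in one medium.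

What remains is the product end of the path, where the same two contacts and the energy are again the things to inspect. There, 98% into the stretch of the path in which the bonds change, the electronic energy at B3LYP-D3(BJ)/def2-SVP in the gas phase stands at 12.7 kcal/mol below the complex of the two partners; C9-C6 is 1.60 Å long (bond order 0.93), N8-C4 is 1.62 Å long (0.91).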